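`c1ccc([CH:6]=[N+:2]=[N-:1])cc1.C[C:7]#[C:3]CC#N`

What happens to the barrier of this ring closure when the group on C3 is changed from cyanomethyl to difluoromethyl?

Let us start with the drawings. The cyanomethyl member is `c1ccc([CH:6]=[N+:2]=[N-:1])cc1.C[C:7]#[C:3]CC#N>>C[C:7]1=[C:3](CC#N)[C@@H:6](c2ccccc2)[N:2]=[N:1]1`, and the difluoromethyl member is `c1ccc([CH:6]=[N+:2]=[N-:1])cc1.C[C:7]#[C:3]C(F)F>>C[C:7]1=[C:3](C(F)F)[C@H:6](c2ccccc2)[N:2]=[N:1]1`. In both, the diazo compound brings C6, which carries the phenyl group and one hydrogen, and N1 at the other end of its chain. The alkyne brings C3 and C7, and C7 carries a methyl group in both members. Two bonds form, C6-C3 and N1-C7, and a ring of five atoms closes. In the cyanomethyl member, C3 carries a methylene carbon that bears the cyano group. In the difluoromethyl member, C3 carries a carbon that bears two fluorine atoms and one hydrogen. The one change therefore sits directly on an atom that gains a bond.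

What might one have foreseen from that alone? The forecaster pictured the diazo compound as an electron-rich dipole. It reasoned that the dipole should react fastest with an electron-poor triple bond. The forecaster argued that the two fluorine atoms would pull strongly from close range. It thought that the cyano group would pull with less force from one bond further away, but it was mistaken about the distance, since the cyano group, like the fluorine atoms, sits on the carbon attached to C3. It expected the difluoromethyl member to have the lower barrier. It also reasoned that the gap should stay small because both effects would be inductive.

Unless something else is named, an energy here is an electronic energy at ωB97M-V/def2-TZVP on geometries from B3LYP-D3(BJ)/def2-SVP in the gas phase and a barrier is counted from the complex of the two partners. On the direction of the effect, the blind forecast that the difluoromethyl member would have the lower barrier holds: the barrier in electronic energy above the complex of the two partners at ωB97M-V/def2-TZVP//B3LYP-D3(BJ)/def2-SVP in the gas phase for the cyanomethyl member, 22.5 kcal/mol, is higher than that for the difluoromethyl member, 19.3 kcal/mol. The blind forecast of 1.5 kcal/mol for the gap by which the difluoromethyl member would lie below the other, both barriers taken in electronic energy above the complex of the two partners at ωB97M-V/def2-TZVP//B3LYP-D3(BJ)/def2-SVP in the gas phase, came out 1.7 kcal/mol too small, which counts as a hit. Set side by side, the barrier in electronic energy above the complex of the two partners at ωB97M-V/def2-TZVP//B3LYP-D3(BJ)/def2-SVP in the gas phase of the cyanomethyl member lies 3.2 kcal/mol above that of the difluoromethyl member.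

Now turn to each member's transition state. By bond order is meant the Wiberg bond order in the IAO basis, by charge the IAO charge, at B3LYP-D3(BJ)/def2-SVP. The varied group stands on C3. The bond to ask about is C6-C3, and then N1-C7 at the other end. How far has each come, and what charge do C6 and N1 carry? The two members are about the same in the share of its change in bond order that C6-C3 has made, the share of its change in bond order that N1-C7 has made, the charge on C6 and the charge on N1, all at the transition state. Along the path, the transition state is early in both members.

What about C3 itself, the atom bearing the change? The charge on C3 at the transition state of the difluoromethyl member, -0.14 e, is more negative than that at the transition state of the cyanomethyl member, -0.10 e. At the other carbon of the triple bond, the difluoromethyl member has C7 with a charge of -0.02 e at the transition state of the difluoromethyl member. The cyanomethyl member has C7 with a charge of -0.04 e at the transition state of the cyanomethyl member.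

Where does the step end? Both paths finish at the closed ring drawn above, and the reaction energy in electronic energy between the minima at the two ends of the path at ωB97M-V/def2-TZVP//B3LYP-D3(BJ)/def2-SVP in the gas phase for the cyanomethyl member, -46.9 kcal/mol, is higher than that for the difluoromethyl member, -48.8 kcal/mol.

One more pair lets you judge how much hangs on the method. The cyanomethyl member shows a barrier for the cyanomethyl member of 20.7 kcal/mol in electronic energy above the complex of the two partners at B3LYP-D3(BJ)/def2-SVP in the gas phase. The difluoromethyl member shows a barrier for the difluoromethyl member of 17.5 kcal/mol in electronic energy above the complex of the two partners at B3LYP-D3(BJ)/def2-SVP in the gas phase.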